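On the left of `C1CC1N1[CH2:8][CH:7]=[CH:6][CH2:5]1>>C1CC1n1[cH:8][cH:7][cH:6][cH:5]1.[H][H]`, the ring has five members and its nitrogen carries a cyclopropyl group. C5 and C8 are the two ring carbons bonded to that nitrogen, and each also sits next to one end of the C7-C6 double bond. H8 sits on C8 and H5 sits on C5. The step drawn here, read from left to right, is a loss of dihydrogen from a five-membered ring (a 1,4-elimination across the ring). Reading the drawing across the arrow, H8-C8 and C5-H5 break and H8-H5 forms. C8-C7 and C6-C5 rise to double bonds, and C7-C6 drops to a single bond. The ring ends up as a pyrrole, with the cyclopropyl group still on nitrogen.

The forecaster pictured a tight cyclic transition state in which H8 and H5 would have to approach each other across the ring. It expected the span of a five-membered ring to make that approach harder than in a six-membered ring. It thought the nitrogen lone pair would give back part of that cost along the path. The cyclopropyl group was thought to be a spectator.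

For the overall balance, the forecaster reasoned that the new pyrrole ring would bring a gain. It also reasoned that two strong bonds to hydrogen would be traded for H8-H5 and one extra carbon-carbon pi bond. It concluded that the step should end uphill.

Now for the energies: here the level is ωB97M-V/def2-TZVP//B3LYP-D3(BJ)/def2-SVP in the gas phase, energies are told in electronic energy and a barrier is measured from the reactant at its lowest located minimum, save where something else is named. For this saddle point the calculation gives a barrier of 48.8 kcal/mol in electronic energy above the reactant at its lowest located minimum at ωB97M-V/def2-TZVP//B3LYP-D3(BJ)/def2-SVP in the gas phase. The blind forecast of 49.0 kcal/mol for the barrier in electronic energy above the reactant at its lowest located minimum at ωB97M-V/def2-TZVP//B3LYP-D3(BJ)/def2-SVP in the gas phase lies 0.2 kcal/mol over the calculated value and counts as a hit.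

How far does that figure move with the method? One set of structures, the saddle point and the minima on both sides as optimised at B3LYP-D3(BJ)/def2-SVP, gives a barrier in electronic energy above the reactant at its lowest located minimum in the gas phase of 46.5 kcal/mol at B3LYP-D3(BJ)/def2-SVP, 47.4 kcal/mol at B3LYP-D3(BJ)/def2-TZVP, 45.7 kcal/mol at PBE0-D3(BJ)/def2-SVP, 49.9 kcal/mol at ωB97X-D/def2-SVP and 48.8 kcal/mol at ωB97M-V/def2-TZVP. Three comparisons then set other levels against the one that produced the geometries. With the basis set as the change, in electronic energy in the gas phase, the change from B3LYP-D3(BJ)/def2-SVP to B3LYP-D3(BJ)/def2-TZVP//B3LYP-D3(BJ)/def2-SVP moves the barrier, counted from the reactant at its lowest located minimum, by 0.9 kcal/mol: the two values count as about the same. The next comparison is of the same kind: in electronic energy in the gas phase, the change from B3LYP-D3(BJ)/def2-SVP to PBE0-D3(BJ)/def2-SVP//B3LYP-D3(BJ)/def2-SVP moves the barrier, counted from the reactant at its lowest located minimum, by 0.8 kcal/mol: the two values count as about the same. The third one reads differently: in electronic energy in the gas phase, the change from B3LYP-D3(BJ)/def2-SVP to ωB97X-D/def2-SVP//B3LYP-D3(BJ)/def2-SVP raises the barrier, counted from the reactant at its lowest located minimum, by 3.4 kcal/mol.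

That leaves where the step leads. The path ends at a reaction energy of 5.0 kcal/mol in electronic energy between the minima at the two ends of the path at ωB97M-V/def2-TZVP//B3LYP-D3(BJ)/def2-SVP in the gas phase. The two ends also give a reaction energy of 3.5 kcal/mol in electronic energy between the minima at the two ends of the path at B3LYP-D3(BJ)/def2-SVP in the gas phase. The separated molecules show a reaction energy of 6.5 kcal/mol in electronic energy between the separate, relaxed molecules of the two sides at ωB97M-V/def2-TZVP//B3LYP-D3(BJ)/def2-SVP in the gas phase. The blind forecast of 6.0 kcal/mol for the reaction energy in electronic energy between the separate, relaxed molecules of the two sides at ωB97M-V/def2-TZVP//B3LYP-D3(BJ)/def2-SVP in the gas phase lies 0.5 kcal/mol under the calculated value and counts as a hit.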